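`C[N+:8]([B-:3](F)(F)[CH2:7][C:1](c1cccnc1)=[CH2:2])=[CH2:6]>>C[N:8]([B:3](F)F)[CH2:6][CH2:2][C:1](c1cccnc1)=[CH2:7]`

`C[N+:8]([B-:3](F)(F)[CH2:7][C:1](c1cccc(C#N)c1)=[CH2:2])=[CH2:6]>>C[N:8]([B:3](F)F)[CH2:6][CH2:2][C:1](c1cccc(C#N)c1)=[CH2:7]`

One class holds both reactions shown: taken from left to right as drawn, either one is a transfer of the allyl group from boron to the imine carbon within the adduct of an allylborane with an imine, over a ring of six, giving an aminoborane.

The single change between the two structures is the group on C1: the 3-pyridyl member carries a 3-pyridyl group there, the 3-cyanophenyl member a 3-cyanophenyl group. On the left-hand side of each reaction stands one molecule, neutral overall, with a positive formal charge on N8 and a negative one on B3. N8 bears a methyl group, is double-bonded to the methylene carbon C6 and single-bonded to B3. B3 carries two fluorines and the methylene carbon C7, and C7 is joined to C1, which is double-bonded to the methylene carbon C2. On the right-hand side stands an aminoborane with no formal charges, in which B3 has three bonds, to two fluorines and N8. The same changes hold for both members. The bond C2-C6 is new on the right-hand side, and the bond C7-B3 is gone. C1-C7 rises to a double bond, C2-C1 drops to a single bond, and N8-C6 drops to a single bond. The changed group stands on C1 on both sides, directly on an atom whose bonds change. The ring nitrogen of the 3-pyridyl group and the cyano-bearing ring carbon of the 3-cyanophenyl group lie further off, each two ring bonds from the ring carbon attached to C1.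

The four reaction energies are electronic energies, computed for the gas phase; for both members the reaction energy is taken between the reactant and the product, each at its lowest located minimum, right-hand side less left-hand side; structures are not part of the comparison: reactants and products are those optimised at B3LYP-D3(BJ)/def2-SVP for both levels; reaction energies are ranked with their signs, the more negative being the lower, and not ranked at 1.0 kcal/mol or less apart.

The 3-pyridyl member has a reaction energy of -22.7 kcal/mol at B3LYP-D3(BJ)/def2-SVP, the 3-cyanophenyl member one of -24.0 kcal/mol, so that the 3-cyanophenyl member lies 1.3 kcal/mol lower.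

For the reaction energy at B3LYP-D3(BJ)/def2-TZVP the calculation returns -22.6 kcal/mol for the 3-pyridyl member and -23.1 kcal/mol for the 3-cyanophenyl member: too close to call, the difference being 0.5 kcal/mol.

The 3-cyanophenyl member's reaction energy less the 3-pyridyl member's equals the energy of an exchange on paper, in which the 3-cyanophenyl member's reaction runs forwards and the 3-pyridyl member's backwards.

Between B3LYP-D3(BJ)/def2-SVP and B3LYP-D3(BJ)/def2-TZVP the shifts in reaction energy are +0.1 kcal/mol for the 3-pyridyl member, +0.9 kcal/mol for the 3-cyanophenyl member; with its sign, the difference is -1.3 kcal/mol before and -0.5 kcal/mol after the change, 0.8 kcal/mol apart.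

In this class, where 182 pairs of 134 reactions are counted, the median sizes are 0.9 kcal/mol for the shift of a reaction energy and 0.4 kcal/mol for the change of a difference; in eight pairs out of ten the change stays at 0.8 kcal/mol or less; ranking is possible at B3LYP-D3(BJ)/def2-SVP for 102 pairs: at B3LYP-D3(BJ)/def2-TZVP the ranking comes out the same in 90, opposite in none, too close to call in 12; this pair was itself counted for the class.

Given a further pair from this class, the difference at B3LYP-D3(BJ)/def2-TZVP can be put equal to the one at B3LYP-D3(BJ)/def2-SVP, a rule that is off by 0.8 kcal/mol or less eight times out of ten; in 90 of the 102 ranked pairs the lower member stays the same; single reaction energies are shifted at least twice as much, 0.9 kcal/mol against 0.4 kcal/mol in the median; the 0.8 kcal/mol reflects how the differences scatter, not how accurate either level is.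

This pair's own difference changes by 0.8 kcal/mol between the two settings, within the rule's 0.8 kcal/mol; the 3-cyanophenyl member lies lower at B3LYP-D3(BJ)/def2-SVP, while at B3LYP-D3(BJ)/def2-TZVP no lower member can be named.

How often such an estimate holds was counted on some computed cases of the class; for further cases it may hold less often.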